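I read a computed path the way I read a scheme, structures first. We begin at the reactant end of the path, with every bond still as drawn on the left: `N#CC[C:3]#[N+:6][N-:7][C:10]1=[C:8]([CH3:5])CCCC1>>N#CC/[CH:3]=[N:6]/[N:7]=[C:10]1/CCCC[C:8]1=[CH2:5]`.

The left-hand molecule has a six-membered carbocycle with one double bond in it. That double bond joins C10 and C8. C8 carries a methyl group, whose carbon is C5, and H5 is one of the three hydrogens on C5. C10 carries the nitrogen N7, which bears the formal negative charge. N7 is bonded to N6, which bears the formal positive charge, and N6 is triply bonded to C3. C3 also carries a methylene with a cyano group on it, and the drawing leaves that arm untouched.

On the right-hand side, the former H5 is bonded to C3, and C5 is a terminal methylene. As drawn, one bond forms, H5-C3, and one breaks, H5-C5. Along with that, C5-C8 rises to a double bond, C8-C10 drops to a single bond, C10-N7 rises to a double bond and C3-N6 drops from a triple to a double bond. Count the chain that H5 has to span: C5, C8, C10, N7, N6, C3, six atoms in all.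

As drawn, from left to right, this step is a [1,6] shift of hydrogen from a methyl group, cis to the dipole on the far carbon of the vinyl group, to the nitrile carbon of an N-vinyl nitrile imine, giving an azine. This shift is one of two rival steps of this nitrile imine, and this calculation does not show it to beat the other, ring closure to a 4H-pyrazole.

The drawing alone leaves three things open for me: how high the barrier is, where along the path the transition state lies, and how far the bond changes have come there. Those are what I want from the calculation.

What follows is electronic energy at B3LYP-D3(BJ)/def2-SVP in the gas phase, with each barrier counted from the minimum at the reactant end of the path, wherever nothing else is named. Bond orders are Wiberg bond orders in the IAO basis and charges are IAO charges.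

Watch H5-C3 and H5-C5: 3% of the way along the stretch of the path in which the bonds change, the electronic energy at B3LYP-D3(BJ)/def2-SVP in the gas phase lies 10.3 kcal/mol above the minimum at the reactant end of the path; H5-C3 measures 1.99 Å (bond order 0.05), H5-C5 measures 1.11 Å (0.89). Now look at the same two bonds to H5 again: 50% of the way along that stretch, the energy lies at 20.4 kcal/mol; H5-C3 measures 1.42 Å (bond order 0.37), H5-C5 measures 1.29 Å (0.55). At 50% of that stretch the path is not yet at its end: the energy there lies 40.1 kcal/mol above the minimum at the product end of the path. The calculation gives a reaction energy that comes to -19.7 kcal/mol between the minima at the two ends of the path, in electronic energy at B3LYP-D3(BJ)/def2-SVP in the gas phase.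

Where does the transition state lie? The transition state lies at 52% of the stretch of the path in which the bonds change. How far have the bond changes come there? Judged by how far the bond changes have come at the transition state, 47% on average (under 40% early, over 60% late), the transition state is central; the per cent of the stretch says where it lies on the way, which is another measure. The path runs in one stage.

How high is the barrier? The climb comes out as a barrier of 20.6 kcal/mol above the minimum at the reactant end of the path, in electronic energy at B3LYP-D3(BJ)/def2-SVP in the gas phase. Beside it stands a barrier of 23.9 kcal/mol above the minimum at the reactant end of the path, in electronic energy at ωB97M-V/def2-TZVP//B3LYP-D3(BJ)/def2-SVP in the gas phase.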